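`C[N+:7](C)([C@@H:4](c1ccccc1)[CH:8]=[CH2:1])[O-:3]`

A: Two methyl groups and the oxide oxygen O3 sit on the positively charged N7, and the neighbouring C4 bears a phenyl group and a vinyl group that ends in C1: `C[N+:7](C)([C@@H:4](c1ccccc1)[CH:8]=[CH2:1])[O-:3]>>C[N:7](C)[O:3][CH2:1]/[CH:8]=[CH:4]\c1ccccc1`.

B: What has to change from left to right?

A: C1-O3 forms and C4-N7 breaks. C8-C4 rises to a double bond, and C1-C8 drops to a single bond.

B: So the oxygen moves from C4's side to the terminal vinyl carbon, and it keeps its nitrogen. The phenyl group stays on C4.

A: As drawn, from left to right, this step is a [2,3]-Meisenheimer rearrangement of an allylic amine oxide.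

B: Where do the structures of the path come from?

A: The saddle point and the minima on both sides were optimised at B3LYP-D3(BJ)/def2-SVP in gas phase. Every other level here is a single point on those geometries.

B: Two questions are open, then. How high is the barrier, and how far does its value differ from level to level? The reaction energy needs the same treatment.

A: Unless the sentence names something else, read every energy as electronic energy at B3LYP-D3(BJ)/def2-SVP in the gas phase and every barrier as measured from the reactant at its lowest located minimum. For this rearrangement, the calculation finds an 11.2 kcal/mol barrier in electronic energy above the reactant at its lowest located minimum at B3LYP-D3(BJ)/def2-SVP in the gas phase. Across the whole step it has a reaction energy of -17.8 kcal/mol in electronic energy between the reactant and the product, each at its lowest located minimum at B3LYP-D3(BJ)/def2-SVP in the gas phase.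

B: Next, the triple-zeta basis set on the same functional.

A: That single point shows a 12.6 kcal/mol barrier in electronic energy above the reactant at its lowest located minimum at B3LYP-D3(BJ)/def2-TZVP//B3LYP-D3(BJ)/def2-SVP in the gas phase. Set against B3LYP-D3(BJ)/def2-SVP, B3LYP-D3(BJ)/def2-TZVP//B3LYP-D3(BJ)/def2-SVP raises the barrier, counted from the reactant at its lowest located minimum, by 1.4 kcal/mol; both barriers are in electronic energy in the gas phase. For the step as a whole, it has a reaction energy of -14.3 kcal/mol in electronic energy between the reactant and the product, each at its lowest located minimum at B3LYP-D3(BJ)/def2-TZVP//B3LYP-D3(BJ)/def2-SVP in the gas phase.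

B: Now change the functional. What does PBE0-D3(BJ)/def2-SVP give?

A: This single point yields a 14.5 kcal/mol barrier in electronic energy above the reactant at its lowest located minimum at PBE0-D3(BJ)/def2-SVP//B3LYP-D3(BJ)/def2-SVP in the gas phase. Set against B3LYP-D3(BJ)/def2-SVP, PBE0-D3(BJ)/def2-SVP//B3LYP-D3(BJ)/def2-SVP raises the barrier, counted from the reactant at its lowest located minimum, by 3.3 kcal/mol; both barriers are in electronic energy in the gas phase. The step overall comes out with a reaction energy of -17.4 kcal/mol in electronic energy between the reactant and the product, each at its lowest located minimum at PBE0-D3(BJ)/def2-SVP//B3LYP-D3(BJ)/def2-SVP in the gas phase.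

B: And with the triple-zeta basis set, PBE0-D3(BJ)/def2-TZVP?

A: Here the calculation has a 16.2 kcal/mol barrier in electronic energy above the reactant at its lowest located minimum at PBE0-D3(BJ)/def2-TZVP//B3LYP-D3(BJ)/def2-SVP in the gas phase. Set against B3LYP-D3(BJ)/def2-SVP, PBE0-D3(BJ)/def2-TZVP//B3LYP-D3(BJ)/def2-SVP raises the barrier, counted from the reactant at its lowest located minimum, by 5.0 kcal/mol; both barriers are in electronic energy in the gas phase. From reactant to product, the step shows a reaction energy of -14.0 kcal/mol in electronic energy between the reactant and the product, each at its lowest located minimum at PBE0-D3(BJ)/def2-TZVP//B3LYP-D3(BJ)/def2-SVP in the gas phase.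

B: That leaves M06-2X/6-311+G(d,p). What does it give on these geometries?

A: It yields a 23.0 kcal/mol barrier in electronic energy above the reactant at its lowest located minimum at M06-2X/6-311+G(d,p)//B3LYP-D3(BJ)/def2-SVP in the gas phase. Set against B3LYP-D3(BJ)/def2-SVP, M06-2X/6-311+G(d,p)//B3LYP-D3(BJ)/def2-SVP raises the barrier, counted from the reactant at its lowest located minimum, by 11.8 kcal/mol; both barriers are in electronic energy in the gas phase. The whole step comes to a reaction energy of -12.8 kcal/mol in electronic energy between the reactant and the product, each at its lowest located minimum at M06-2X/6-311+G(d,p)//B3LYP-D3(BJ)/def2-SVP in the gas phase.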